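In `COC(=O)c1ccc([C@@:8]2(C)[CH2:9][C:6](=O)[O:1]2)cc1>>COC(=O)c1ccc([C:8](C)=[O:1])cc1.O=[C:6]=[CH2:9]`, the bonds that change lie between four pairs of labelled atoms: C9-C8, O1-C6, C9-C6 and C8-O1. As drawn, from left to right, this step is a [2+2] cycloreversion of a beta-lactone to a ketene and a carbonyl compound. The reactant holds a four-membered ring closed by C8, C9, C6 and O1. C8 is a quaternary carbon and a stereocentre as drawn: it carries the ring oxygen O1, the ring carbon C9, a methyl group and a benzene ring. C9 is the methylene carbon of the ring and bears two hydrogens. C6 is a carbonyl carbon: it holds an oxygen outside the ring by a double bond and is joined within the ring to C9 and O1. O1 links C6 to C8 as the ester oxygen of the ring. The benzene ring is para-disubstituted: opposite C8 it carries a methyl ester group, which has no bond among those that change. C9-C8 breaks and O1-C6 breaks; these are opposite sides of the ring. C9-C6 rises to a double bond, and C8-O1 rises to a double bond. No hydrogen moves: C9 keeps both of its hydrogens. The aryl fragment `COC(=O)c1ccc([C:8](C)=[O:1])cc1` is a ketone: O1 is now its carbonyl oxygen, C8 bears it beside the methyl group and the benzene ring, and this product has no stereocentre. The other fragment, `[CH2:9]=[C:6]=O`, is ketene, with C6 bearing its original carbonyl oxygen and C9 as its methylene end. Barriers from the reactant at its lowest located minimum, in electronic energy, in the gas phase, on geometries optimised at B3LYP-D3(BJ)/def2-SVP. This step's barrier reads 53.3 kcal/mol at M06-2X/def2-TZVP and 54.7 kcal/mol at ωB97M-V/def2-TZVP, a move by +1.4 kcal/mol. Over 161 steps of the class, computed alike, that change has a median of +0.7 kcal/mol; its middle eight tenths run from +0.1 kcal/mol to +1.6 kcal/mol: this step lies inside that span. A next step of this class computed alike: its barrier at M06-2X/def2-TZVP plus the class's median, give or take 0.9 kcal/mol, is what to expect at ωB97M-V/def2-TZVP: it held in eight of ten or more of these steps. For this step too the sum came within the allowance: 54.0 kcal/mol, 0.7 kcal/mol from its barrier at ωB97M-V/def2-TZVP.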